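`Br[c:4]1o[cH:9][cH:1][cH:7]1.O=C1C=CC(=O)[CH:8]=[C:3]1F`

Six atoms carry all the change in this step: C4, C7, C1 and C9 of the bromofuran `Br[c:4]1[cH:7][cH:1][cH:9]o1`, and C3 and C8 of the fluoroquinone `O=C1C=CC(=O)[C:3](F)=[CH:8]1`. At the saddle point they make up a ring of six atoms, in the endo arrangement. C4 bears the bromine and C3 bears the fluorine. C4-C3 forms, and C9-C8 forms as well. C7-C1 rises to a double bond, while C4-C7 drops to a single bond, C1-C9 drops to a single bond and C3-C8 drops to a single bond. What comes out is the oxygen-bridged adduct `O=C1C=CC(=O)[C@]2(F)[C@H]1[C@@H]1C=C[C@@]2(Br)O1`, with the two halogens on neighbouring carbons.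

For anyone planning around this step, two questions are open. How high is the barrier, and how does the answer depend on the level named next to it? One convention comes ahead of any number: unless something else is named, an energy here is an electronic energy at B3LYP-D3(BJ)/def2-SVP in the gas phase, and a barrier is counted from the separated molecules. The saddle point and the minima on both sides were optimised at B3LYP-D3(BJ)/def2-SVP, and every other level named here is a single point on those geometries.

At the geometry's own level the step has a barrier in electronic energy above the separated molecules at B3LYP-D3(BJ)/def2-SVP in the gas phase that comes to 15.4 kcal/mol. The adduct comes with a -4.3 kcal/mol reaction energy in electronic energy between the separate, relaxed molecules of the two sides at B3LYP-D3(BJ)/def2-SVP in the gas phase.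

What does the other basis set with the same functional name give? The result is a barrier in electronic energy above the separated molecules at B3LYP-D3(BJ)/6-31G(d)//B3LYP-D3(BJ)/def2-SVP in the gas phase that comes to 14.3 kcal/mol. As for the shift, set against B3LYP-D3(BJ)/def2-SVP, B3LYP-D3(BJ)/6-31G(d)//B3LYP-D3(BJ)/def2-SVP lowers the barrier, counted from the separated molecules, by 1.1 kcal/mol, both in electronic energy in the gas phase.

Next come the two levels with the second functional name. With the basis set of the geometry, the computed value is a barrier in electronic energy above the separated molecules at PBE0-D3(BJ)/def2-SVP//B3LYP-D3(BJ)/def2-SVP in the gas phase that comes to 11.5 kcal/mol. Here set against B3LYP-D3(BJ)/def2-SVP, PBE0-D3(BJ)/def2-SVP//B3LYP-D3(BJ)/def2-SVP lowers the barrier, counted from the separated molecules, by 4.0 kcal/mol, both in electronic energy in the gas phase. With the other basis set the step has a barrier in electronic energy above the separated molecules at PBE0-D3(BJ)/def2-TZVP//B3LYP-D3(BJ)/def2-SVP in the gas phase that comes to 14.8 kcal/mol. For this one, set against B3LYP-D3(BJ)/def2-SVP, PBE0-D3(BJ)/def2-TZVP//B3LYP-D3(BJ)/def2-SVP moves the barrier, counted from the separated molecules, by 0.6 kcal/mol, which counts as about the same, both in electronic energy in the gas phase.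

Two levels remain. For one of them, set against B3LYP-D3(BJ)/def2-SVP, ωB97M-V/def2-TZVP//B3LYP-D3(BJ)/def2-SVP raises the barrier, counted from the separated molecules, by 2.7 kcal/mol, both in electronic energy in the gas phase. For the other, set against B3LYP-D3(BJ)/def2-SVP, ωB97X-D/def2-TZVP//B3LYP-D3(BJ)/def2-SVP raises the barrier, counted from the separated molecules, by 6.4 kcal/mol, both in electronic energy in the gas phase.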